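`C[C@H:4]1[CH:7]=[CH:3][CH2:9][N:1]=[N:2]1>>C/[CH:4]=[CH:7]\[CH:3]=[CH2:9].[N:1]#[N:2]`

`c1cc([C@@H:4]2[CH:7]=[CH:3][CH2:9][N:1]=[N:2]2)co1>>c1cc(/[CH:4]=[CH:7]\[CH:3]=[CH2:9])co1.[N:2]#[N:1]`

As drawn, from left to right, either reaction is a retro-Diels-Alder loss of dinitrogen from a 3,6-dihydropyridazine to a diene.

The ring and the bonds that change are common to both reactions. In the methyl member and the 3-furyl member alike, the reactant is a six-membered ring of four carbon atoms and two nitrogen atoms. Going round it, the atoms are N1, N2, C4, C7, C3 and C9, with C9 closing back onto N1. N1 and N2 share a double bond, C7 and C3 share another, and C9 is a methylene carbon. Two bonds break, C4-N2 and C9-N1, and these are the two bonds that tie the nitrogen pair to the carbon chain. N1-N2 rises to a triple bond. C4-C7 rises to a double bond, C3-C9 rises to a double bond, and C7-C3 drops to a single bond. The one change between the members is the group on C4, which is a methyl group in the methyl member and a 3-furyl group in the 3-furyl member. The 3-furyl group is a five-membered ring of four carbon atoms and one oxygen atom, joined through a ring carbon. Either group stands directly on a reacting atom, the carbon that loses its bond to N2. Each reaction gives dinitrogen, made of N1 and N2, and an open-chain diene that carries the group at its C4 end, with C9 as the methylene end at the other.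

Every barrier below is an electronic energy at B3LYP-D3(BJ)/def2-SVP; at 1.0 kcal/mol or less a gap counts as too close to call; the energies in both media rest on the geometries optimised in the gas phase; either member's barrier starts from the reactant at its lowest located minimum.

The methyl member comes to a barrier of 11.9 kcal/mol in the gas phase, the 3-furyl member to one of 8.5 kcal/mol: the two lie 3.4 kcal/mol apart, and the 3-furyl member has the lower barrier.

For the methyl member the barrier in a conductor-like polarizable continuum model of acetonitrile is 14.1 kcal/mol, for the 3-furyl member it is 10.8 kcal/mol; the 3-furyl member's is the lower by 3.3 kcal/mol.

Set against the gas phase, the conductor-like model of acetonitrile moves the methyl member's barrier by +2.2 kcal/mol and the 3-furyl member's by +2.3 kcal/mol; the gap between the two, counted as the 3-furyl member's barrier less the methyl member's, changes from -3.4 kcal/mol to -3.3 kcal/mol, by 0.1 kcal/mol.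

Across 315 counted pairs of 253 reactions in this class, the median size of a barrier's move is 1.9 kcal/mol, that of a gap's move 0.4 kcal/mol; 0.8 kcal/mol or less is the move of eight gaps in ten; of the 144 pairs whose gap is called in the gas phase, the order in the conductor-like model of acetonitrile is the same in 124, the reverse in 1 and too close to call in 19; this pair is one of those counted.

For a further pair of this class, the gap in the gas phase carries over to the conductor-like model of acetonitrile as it is, within 0.8 kcal/mol in eight cases of ten; the barriers themselves move at least twice as far: 1.9 kcal/mol in the median against 0.4 kcal/mol; none of these numbers says how accurate the continuum model is.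

This pair's gap moves by 0.1 kcal/mol, within the allowance of 0.8 kcal/mol; and the order stands: the lower barrier is the 3-furyl member's in the gas phase and in the conductor-like model of acetonitrile.

How often such an estimate holds was counted on some computed cases of the class; for further cases it may hold less often.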